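What has to be made and broken when `C/[CH:9]=[CH:5]/[CH:1]=[CH:6]/Cl.C[CH:3]=[O:7]>>C[C@H:9]1[CH:5]=[CH:1][C@@H:6](Cl)[C@H:3](C)[O:7]1` runs, and what barrier does the step have in two kinds of calculation?

Two bonds have to be made, C6-C3 and C9-O7, and the other four changes are changes of bond order between atoms that stay joined. As drawn, from left to right, this step is a hetero-Diels-Alder reaction of a diene with a heterodienophile.

The diene is a chain of five carbons. Four of them carry its double bonds: C5-C9 is double, C6-C1 is double, and C1-C5 is the single bond between them. The two ends of this unit carry different groups. C9 bears a methyl group and one hydrogen, and C6 bears a chlorine atom and one hydrogen. C1 and C5, inside the chain, each bear one hydrogen. The heterodienophile is acetaldehyde: C3 is the carbonyl carbon, bearing a methyl group and one hydrogen, and O7 is the carbonyl oxygen, bearing nothing else.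

C6-C3 forms between the chlorine-bearing carbon and the carbonyl carbon, and C9-O7 forms between the methyl-bearing end of the diene and the carbonyl oxygen. C5-C9 drops to a single bond, C6-C1 drops to a single bond, and C3-O7 drops to a single bond. C1-C5 rises to a double bond. At the saddle point the reacting atoms form a ring of six atoms, in the exo arrangement.

The product has a new six-membered ring of five carbons and one oxygen, and its one double bond is C1-C5. C9 now bears its methyl group and O7, C6 its chlorine atom and C3, and C3 its methyl group and O7. C3, C6 and C9 are stereocentres, each drawn with a defined configuration.

On geometries from B3LYP-D3(BJ)/def2-SVP throughout: electronic energies in the gas phase, with barriers from the separated molecules. 25.0 kcal/mol at M06-2X/def2-TZVP, 24.8 kcal/mol at ωB97M-V/def2-TZVP: this step's barrier moves by -0.2 kcal/mol between the two. The 638 steps of its class computed alike show -0.2 kcal/mol in the median for that change, eight of ten between -1.2 kcal/mol and +0.8 kcal/mol: this step lies inside that span. The class's median move, -0.2 kcal/mol, is small: what counts on a next step of this class computed alike is the allowance: the barrier at M06-2X/def2-TZVP with the median added came within 1.0 kcal/mol of the barrier at ωB97M-V/def2-TZVP in eight of ten or more of these steps. Tried on this step: 24.8 kcal/mol expected, 24.8 kcal/mol found at ωB97M-V/def2-TZVP: off by 0.0 kcal/mol, inside the allowance.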